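Across `FC(F)(F)[C:6]#[N+:9][S-:7].COC[C:3](c1ncco1)=[O:2]>>COC[C@:3]1(c2ncco2)[S:7][N:9]=[C:6](C(F)(F)F)[O:2]1` the bonds to be made are C6-O2 and S7-C3. Of the bonds already present, none is broken outright, and one multiple bond in each partner is reduced in order. The step drawn here, read from left to right, is a 1,3-dipolar cycloaddition of a nitrile sulfide to a carbonyl group. The nitrile sulfide `FC(F)(F)[C:6]#[N+:9][S-:7]` is a chain of three atoms, C6, N9 and S7, with a triple bond drawn between C6 and N9, a formal positive charge on N9 and a formal negative charge on S7. C6 bears a trifluoromethyl group, the one substituent on the chain, and S7 is bonded to N9 alone. The ketone `COC[C:3](=[O:2])c1ncco1` has its carbonyl group between C3 and O2. C3 bears two groups and carries no hydrogen. One is a methoxymethyl group, whose methylene carbon stands next to C3, with the ether oxygen next to that methylene carbon. The other is an oxazole ring, attached through the ring carbon that lies between the ring oxygen and the ring nitrogen. In the step, the two ends of the chain add across the carbonyl group: C6 forms a new bond to O2, and S7 forms a new bond to C3. C6-N9 drops to a double bond. O2-C3 drops to a single bond. The product `COC[C@@:3]1(c2ncco2)[O:2][C:6](C(F)(F)F)=[N:9][S:7]1` holds a five-membered ring of two carbons, one oxygen, one nitrogen and one sulfur. Going round this ring from C3, the atoms run S7, N9, C6, O2 and back to C3, and its one double bond stands between N9 and C6. The formal charges of the nitrile sulfide are absent from the product as drawn. C6 keeps the trifluoromethyl group. C3 now bears four different groups, namely S7, O2, the methoxymethyl group and the oxazole ring, and the product is drawn as one configuration at that centre. The oxazole ring and the ether oxygen stand outside the new ring and are drawn unchanged. At B3LYP-D3(BJ)/def2-SVP in the gas phase: electronic energies, counted from the complex of the two partners; a bond's progress is the share made of its change in Wiberg bond order between the path's two ends. 8.8 kcal/mol up to the saddle point, -28.6 kcal/mol from end to end of the path. The saddle point in numbers: C6-O2 1.96 Å (bond order 0.29) and S7-C3 2.69 Å (bond order 0.26). At the saddle point the two forming bonds have come 28% of their way on the mean; its class, 56 steps computed alike, has a median of 32%, with eight of ten from 29% to 34%: this step lies at the lower edge of that span, within a point of its end. These steps split at their median reaction energy, -23.5 kcal/mol: the more downhill half has its saddle points at a median of 31%, the other half at 32%: within a point of each other: in this class the two halves do not part; this step is of the more downhill half. Beside two other classes computed alike, from the most downhill on, each with its median reaction energy and the median of how far the bonds have come at its saddle points: 55 steps of the kind a 1,3-dipolar cycloaddition of a nitrile sulfide to a nitrile: -51.7 kcal/mol, 20%; this step's own class, 56 steps: -23.5 kcal/mol, 32%; 53 steps of the kind a [2+2] cycloreversion of a 4-alkylidene beta-lactone to two ketenes: +24.5 kcal/mol, 57%. Within 3 points of the median of this step's class: there lie eight of ten or more of its steps, and so much a next step of the class has to allow for. This step's reaction energy is better taken from ωB97M-V/def2-TZVP, which on the same geometries gives -40.6 kcal/mol. At ωB97M-V/def2-TZVP the median reaction energy for this step's class would be about -36 kcal/mol in place of -23.5 kcal/mol.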